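`N#[C:1][C@@:7]1([NH:8]c2nc(nc(n2)-n2ncnc2)NC)[CH2:9][C@@H:2]([CH3:6])[CH2:5][CH2:3][CH2:4]1`

The molecule holds a triazine ring, a triazole ring and a cyclohexane ring. The triazole ring is attached through a ring nitrogen to a carbon of the triazine ring, a further triazine carbon bears a methylamino group, and the remaining triazine carbon bears the amino nitrogen N8, which bridges to C7 of the cyclohexane ring. `N#[C:1][C@@:7]1([NH:8]c2nc(nc(n2)-n2ncnc2)NC)[CH2:9][C@@H:2]([CH3:6])[CH2:5][CH2:3][CH2:4]1` The moving part is the cyclohexane ring, C7-C4-C3-C5-C2-C9. The motion is a cyclohexane ring leaving its chair. C7 bears both N8 and the nitrile carbon C1, while C2 bears the methyl carbon C6. C9 lies between these substituted ring atoms, and C4, C3 and C5 complete the ring on the opposite side, carrying hydrogens alone. The source of the energies and structures is the neural network potential OrbMol v2. The drawing fixes the configurations at C7 and C2 but leaves the ring shape open. How do N8, C1 and C6 stand on the ring at the start? In the chair, N8 on C7 is equatorial, C1 on C7 is axial and C6 on C2 is axial. The path starts from this chair, which need not be the lower one. Which shape does the ring reach at the end of the step? A chair stands at the start and a twist-boat at the end. How far is the ring puckered along the way? At the transition state the total pucker of the ring comes to 0.57 Å; it is 0.56 Å in the chair and 0.75 Å in the twist-boat. The potential approximates ωB97M-V/def2-TZVPD. What does the step cost, and where does its end point lie in energy? Gas-phase electronic energy is meant, counted from the starting minimum. This step carries a 7.8 kcal/mol barrier. A single starting conformer underlies the barrier. The second minimum sits 3.9 kcal/mol above the first. The twist-boat faces a barrier of 3.9 kcal/mol for the way back. The step stops short of the other chair, which was not calculated.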